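A: How high is the barrier for this step?

B: We will reach that at the end, after reading the drawing. `[Rh+2:3]<-1<-2<-3<-4(<-[cH-]5[cH]4[cH]3[cH]2[cH]15)(<-[n:4]1c(-c2c(OC)ccc([cH:1]2)OC)nc2c(cccc2)c1[OH:7])[O:6]C(C)=[O:2]>>[Rh+2:3]<-1<-2<-3<-4<-5(<-[O:6]=C([OH:2])C)(<-[cH]6[cH-]2[cH]5[cH]4[cH]63)[c:1]2c(-c3[n:4]1c(c1ccccc1n3)[OH:7])c(OC)ccc2OC` the origin of both energies and geometries is OrbMol v2 (a neural network potential).

A: What sits on the metal?

B: The ligands of Rh3 at the start include cyclopentadienyl and acetate. The acetate is bonded to Rh3 through O6, and O2 is its other oxygen. N4, a ring nitrogen of a hydroxyquinazoline, is bonded to Rh3 as well. The carbon beside N4 carries a dimethoxyphenyl ring, and that ring holds C1 with its hydrogen H1.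

A: Which atoms move?

B: As drawn, Rh3-C1 and H1-O2 form, and C1-H1 breaks. What happens here is a metalation of an aromatic carbon by rhodium, with the proton passed to a bound carboxylate. In the final drawing a new ring closes through Rh3, C1 and N4, and the acetic acid formed stays on Rh3 through O6.

A: The drawing leaves some things open. Does C1 already have contact with the metal?

B: At the start C1 touches Rh3, although the drawing gives no bond.

A: And what is the charge of the system?

B: The system carries a single positive charge, and no counterion was included.

A: How does C1 come onto Rh3?

B: In the starting form Rh3-C1 is 2.41 Å, at the top of the barrier 2.16 Å, in the final form 2.03 Å. At the top of the barrier Rh3-N4 comes to 2.08 Å; it is 2.09 Å in the starting form and 2.07 Å in the final form.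

A: And the hydrogen on its way across?

B: C1-H1 is 1.10 Å in the starting form and 1.30 Å at the top of the barrier. H1-O2 goes from 1.35 Å at the top of the barrier to 0.99 Å in the final form. The angle C1-H1-O2 measures 171° at the top of the barrier.

A: Does the acetate stay on the metal throughout?

B: Rh3-O6 is 2.05 Å in the starting form, 2.09 Å at the top of the barrier and 2.14 Å in the final form. At the top of the barrier the angle O6-Rh3-C1 comes to 101°. The angle N4-Rh3-C1 moves from 76° at the top of the barrier to 78° in the final form.

A: What does the hydroxyl hydrogen H7 do along the way?

B: In the starting form the contact H7···O6 is 1.7 Å, at the top of the barrier 1.9 Å, in the final form 2.6 Å.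

A: Now the energies, please. Where do they come from, and what do they leave out?

B: OrbMol v2 imitates ωB97M-V/def2-TZVPD, and a small network trained at this level on like steps corrected the electronic energies. Zero-point energy is not part of the electronic energies, while a hydrogen moves in this step. The barrier is counted from the form with one free carboxylate arm, not from the chelate. The zero is the first minimum, in gas-phase electronic energy. The step has to clear a 4.7 kcal/mol barrier. The path was followed from one starting conformer.

A: And where does it end?

B: Counted from the start, the final form is 11.5 kcal/mol lower. Only this one step of the cycle was calculated.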